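The bonds that have to be made and broken in `Fc1ccc(-c2ccc[n:5][c:2]2[N:1]=[N+:7]=[N-:9])cc1>>Fc1ccc(-c2ccc[n:5]3[n:9][n:7][n:1][c:2]23)cc1` can be named at once. N5-N9 forms, joining the ring nitrogen to the terminal nitrogen of the azide group, and no bond is lost outright. C2-N1 gains double-bond character. N7-N9, between the central and the terminal azide nitrogen, is the third bond that changes.

The reactant `[N-:9]=[N+:7]=[N:1][c:2]1[n:5]cccc1-c1ccc(F)cc1` is a six-membered ring of five carbons and one nitrogen that carries the azide group on C2, the ring carbon bonded to N5, and a para-fluorophenyl group on the next ring carbon along. The azide is a chain of three nitrogens: N1 is bound to C2, N7 stands in the middle, and N9 is the free end. As drawn, N7 bears a formal positive charge and N9 a formal negative charge. N5 has two ring neighbours here, and N9 has one neighbour. Counted along the chain, N9 stands four bonds from N5, through N7, N1 and C2, so a bond between these two atoms closes a ring.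

The product `Fc1ccc(-c2ccc[n:5]3[n:9][n:7][n:1][c:2]23)cc1` holds that ring: five-membered, with four nitrogens and one carbon, fused to the six-membered ring. Its members are N5, N9, N7, N1 and C2, and C2 and N5 belong to both rings. N5 has three neighbours there and N9 has two, and the product as drawn carries no formal charges. Nothing leaves and nothing comes in, so reactant and product are isomers. The para-fluorophenyl group stays on its carbon, and none of the bonds that change touches it. What remains to be asked is how high the saddle point between the open azide and the closed ring stands.

Each number in a solvent rests on single points at the gas-phase geometries, in electronic energy at B3LYP-D3(BJ)/def2-SVP, and is set against the gas phase; the barrier is counted from the minimum at the reactant end of the path; up to 0.5 kcal/mol counts as about the same. The calculation finds a barrier of 19.4 kcal/mol in the gas phase for this ring closure. For acetonitrile, the conductor-like model lowers the barrier by 0.8 kcal/mol; SMD lowers it by 1.5 kcal/mol. For toluene, the conductor-like model lowers the barrier by 0.4 kcal/mol; SMD lowers it by 1.0 kcal/mol: the first counts as about the same as in the gas phase. Acetonitrile and toluene leave the barrier about where the other does, 0.4 kcal/mol apart, both in the conductor-like model. By charge is meant the IAO charge. The labelled atoms are the ring nitrogen N5, the ring carbon C2 and the azide nitrogens N1, N7 and N9, and the bonds that change at them are N5-N9, C2-N1 and N7-N9. The labelled atoms bear 0.33 e less charge, whatever its sign, at the transition state than at the reactant end of the path. In every 100 steps computed alike whose labelled atoms bear over 0.10 e less charge, signs aside, at the transition state, acetonitrile in the conductor-like model lowers the barrier in 31, raises it in 33 and leaves it about the same in 36: this step belongs to the 31 with the lower barrier; in SMD acetonitrile lowers this step's barrier.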